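`CO[C-:1]([CH:7]=[CH2:9])[N+:8]#[C:4]C>>CO[C:1]1=[CH:7][CH2:9][C:4](C)=[N:8]1`

`C[C:4]#[N+:8][C-:1](C1OCCO1)[CH:7]=[CH2:9]>>C[C:4]1=[N:8][C:1](C2OCCO2)=[CH:7][CH2:9]1`

Read from left to right, both reactions drawn here are of one class: each is a 1,5-electrocyclisation of a C-vinyl nitrile ylide.

One swap separates the two drawings: the group on C1 is a methoxy group in the methoxy member and a 1,3-dioxolan-2-yl group in the 1,3-dioxolan-2-yl member. Methoxy is tied to C1 through its oxygen. The 1,3-dioxolan-2-yl group is a five-membered ring of three carbons and two oxygens, tied to C1 through the carbon between the two oxygens. The rest of the drawing is shared. Each reactant is an open chain: C1 carries the formal negative charge and is bonded to N8, which carries the formal positive charge and is triply bonded to C4. C4 bears a methyl group, and C1 also bears a vinyl unit, with C7 doubly bonded to the terminal C9. In both members C4-C9 forms and closes the ring, and no bond breaks. C1-C7 rises to a double bond, and C7-C9 drops to a single bond. The varied group stands on neither end of the new bond: C1 lies two bonds from C9 and two bonds from C4, and it is one end of C1-C7. Each product is a neutral five-membered ring of C1, C7, C9, C4 and N8, with C9 as a methylene and C4 doubly bonded to N8.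

The two barriers have the same kind of zero: the reactant at its lowest located minimum; the kind of energy and the level stay the same throughout: electronic energy, at B3LYP-D3(BJ)/def2-SVP; no lower barrier is named where the two lie within 1.0 kcal/mol; no structure is optimised anew in the solvent model: the geometries are the gas-phase ones. In the gas phase one finds a barrier of 10.1 kcal/mol for the methoxy member and of 13.7 kcal/mol for the 1,3-dioxolan-2-yl member, a gap of 3.6 kcal/mol with the methoxy member as the lower. In a conductor-like polarizable continuum model of toluene the calculation gives 10.0 kcal/mol for the methoxy member and 12.9 kcal/mol for the 1,3-dioxolan-2-yl member; between the two lies a gap of 2.9 kcal/mol, the methoxy member being the lower. Between the gas phase and the conductor-like model of toluene the two barriers move by -0.1 kcal/mol (the methoxy member) and -0.8 kcal/mol (the 1,3-dioxolan-2-yl member); taken as the 1,3-dioxolan-2-yl member's barrier less the methoxy member's, the gap is +3.6 kcal/mol in the gas phase and +2.9 kcal/mol in the conductor-like model of toluene, a move of 0.7 kcal/mol. Among 117 counted pairs that 104 reactions of the class form, 0.2 kcal/mol is the median size of a barrier's move and 0.1 kcal/mol that of a gap's; eight of ten gaps move by 0.3 kcal/mol or less; counted over the 58 pairs whose gap is called in the gas phase: the same order in the conductor-like model of toluene in 54, the other order in none, too close to call in 4; this pair is among those counted. Turning to a further pair of the class, the gap in the gas phase carries over to the conductor-like model of toluene as it is, within 0.3 kcal/mol in eight cases of ten; a barrier by itself moves by 0.2 kcal/mol in the median, at least twice as far as a gap (0.1 kcal/mol); these numbers are on the change of medium alone, not on how true the continuum model is. This pair's own move of the gap, 0.7 kcal/mol, lies beyond the 0.3 kcal/mol that covers eight cases of ten; the order of the two holds, with the methoxy member the lower in the gas phase as in the conductor-like model of toluene.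

How often such an estimate holds was counted on some computed cases of the class; for further cases it may hold less often.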